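The question is how high the barrier of the step `CO[C:3](C)=[C:5]=O.CC(C)(C)[CH:4]=[O:9]>>CO[C@:3]1(C)[C:5](=O)[O:9][C@H:4]1C(C)(C)C` stands, and what its transition state looks like.

The forecaster reasoned from the structures that the two molecules would join in a cycloaddition and give a four-membered lactone ring in a single concerted step.

The drawn structures show what has to happen. Partner A is `CO[C:3](C)=[C:5]=O`, which bears C3 and C5, and partner B is `CC(C)(C)[CH:4]=[O:9]`, which bears C4 and O9. C3 carries a methoxy group and a methyl group, and a double bond joins it to C5, the central carbon of the ketene. C4 carries a tert-butyl group and a hydrogen, and a double bond joins it to O9. Neither partner bears a formal charge. In the step, C3-C4 forms, C5-O9 forms, C3-C5 drops to a single bond and C4-O9 drops to a single bond. The ring of the product runs from C3 to C4, on to O9 and C5, and back to C3. C5 keeps its own oxygen as the carbonyl group of the lactone, the methoxy and methyl groups stay on C3, and the tert-butyl group stays on C4.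

The forecaster reasoned that the methoxy and methyl groups would make C3 electron-rich and nucleophilic, but it mistook the cause, which is donation from the ketene oxygen on C5. It reasoned that the central carbon C5 would be electrophilic. The forecaster judged that C4 would be electrophilic and that O9 would be the nucleophilic end of the aldehyde. The forecaster expected the two new bonds to develop to different extents at the transition state. The contact between O9 and C5 should be the easiest one to develop. The forecaster expected that contact to be on its way to a bond at the transition state. C3-C4 should still be long there, since the tert-butyl group would slow the approach to C4. On the forecaster's premise, the methoxy group on C3 should help this bond, so the difference between the two should stay within bounds. The forecaster reasoned that the methoxy group would ease the climb to the transition state. It reasoned that the tert-butyl group at C4 would push that climb back up. The forecaster concluded that the transition state would sit midway between reactants and product.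

How far apart are the reacting atoms at the saddle point? Along the path the bonds change in one stage. The optimised saddle point has C3-C4 at 2.42 Å at the transition state. The forecast of 2.30 Å for C3-C4 is 0.12 Å shorter than the calculated value and counts as a hit. For the contact between the oxygen and the ketene carbon, the optimised structure has C5-O9 at 1.69 Å. The forecast of 1.75 Å for C5-O9 is 0.06 Å longer than the calculated value and counts as a hit. The finished ring then comes with C3-C4 at 1.57 Å at the product end of the path and C5-O9 at 1.36 Å.

How far have the bonds come in their change at the saddle point? To read that, note that the bond orders are of Wiberg's kind, in the IAO basis and the charges are IAO charges, at B3LYP-D3(BJ)/def2-SVP. The new bonds stand with C3-C4 with a bond order of 0.27 at the transition state and C5-O9 with a bond order of 0.51. The two remaining bonds of the step show C3-C5 with a bond order of 1.32 and C4-O9 with a bond order of 1.28. C3-C4 stands at 28% of its change in bond order, and C5-O9 stands at 48% of its change in bond order. The two forming bonds have made 38% of their change in bond order on average, and the step has a synchronicity of 0.75 at the transition state. As for where the saddle point stands between the two ends, the blind forecast that the transition state would be central does not hold: the transition state is early.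

The energies remain. Unless something else is named, an energy here is an electronic energy at B3LYP-D3(BJ)/def2-TZVP on geometries from B3LYP-D3(BJ)/def2-SVP in the gas phase, and a barrier is counted from the complex of the two partners. The frontier orbitals open this part: partner A has the HOMO of partner A at -5.4 eV at B3LYP-D3(BJ)/def2-SVP and the LUMO of partner A at -1.4 eV at B3LYP-D3(BJ)/def2-SVP. Partner B has the HOMO of partner B at -6.9 eV at B3LYP-D3(BJ)/def2-SVP and the LUMO of partner B at -0.7 eV at B3LYP-D3(BJ)/def2-SVP. The gap from the HOMO of partner A to the LUMO of partner B at B3LYP-D3(BJ)/def2-SVP, 4.7 eV, is smaller than the gap from the HOMO of partner B to the LUMO of partner A at B3LYP-D3(BJ)/def2-SVP, 5.5 eV. Between the partners, partner A has taken up 0.04 e of charge at the transition state, and partner B has given up 0.04 e of charge at the transition state.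

What does it cost each partner to take its shape at the saddle point? Partner A needs 23.6 kcal/mol of electronic energy to distort partner A into its transition-state shape at B3LYP-D3(BJ)/def2-SVP in the gas phase. Partner B needs 8.5 kcal/mol of electronic energy to distort partner B into its transition-state shape at B3LYP-D3(BJ)/def2-SVP in the gas phase. Against that cost stands an electronic interaction energy of -13.8 kcal/mol between the two distorted partners at the transition state at B3LYP-D3(BJ)/def2-SVP in the gas phase. The step as a whole comes out with a reaction energy of -27.6 kcal/mol in electronic energy between the minima at the two ends of the path at B3LYP-D3(BJ)/def2-TZVP//B3LYP-D3(BJ)/def2-SVP in the gas phase. The calculation also has a barrier in electronic energy above the separated molecules at B3LYP-D3(BJ)/def2-SVP in the gas phase that comes to 18.2 kcal/mol. The step itself faces a barrier in electronic energy above the complex of the two partners at B3LYP-D3(BJ)/def2-TZVP//B3LYP-D3(BJ)/def2-SVP in the gas phase that comes to 28.0 kcal/mol. The blind forecast of 27.0 kcal/mol for the barrier in electronic energy above the complex of the two partners at B3LYP-D3(BJ)/def2-TZVP//B3LYP-D3(BJ)/def2-SVP in the gas phase lies 1.0 kcal/mol under the calculated value and counts as a hit. On the same geometries the more reliable ωB97M-V/def2-TZVP gives this step a barrier of 27.9 kcal/mol above the complex of the two partners and a reaction energy of -35.6 kcal/mol.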